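`O=[C:8]=[CH:5]Cl.FC(F)(F)[CH:7]=[O:9]>>O=[C:8]1[C@H:5](Cl)[C@H:7](C(F)(F)F)[O:9]1`

`O=[C:8]=[CH:5]F.FC(F)(F)[CH:7]=[O:9]>>O=[C:8]1[C@@H:5](F)[C@@H:7](C(F)(F)F)[O:9]1`

The two reactions shown share their class: either one, taken from left to right as drawn, is a [2+2] cycloaddition of a ketene with a carbonyl compound to a beta-lactone.

Both reactions share one left-hand partner, the aldehyde whose carbonyl carbon C7 bears a trifluoromethyl group and is double-bonded to O9. In the chloro member and in the fluoro member alike, this aldehyde stands on the left-hand side beside a ketene, in which C8 is double-bonded to its own oxygen and to C5, and C5 bears one hydrogen and a halogen. Two molecules thus stand on the left-hand side of each reaction. The right-hand side of each holds one molecule, with the four-membered ring of a beta-lactone. Its ring runs from C5 to C7, on to O9, on to C8 and back to C5. Two bonds are new on the right-hand side: C5-C7 forms, and C8-O9 forms. C5-C8 drops to a single bond, and C7-O9 drops to a single bond. The one group changed is the halogen: chlorine in the chloro member, fluorine in the fluoro member. On the left-hand side it sits on C5, an atom whose bonds change. On the right-hand side it sits on that same atom, which there carries the halogen and one hydrogen and has ring bonds to C7 and C8.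

The four reaction energies are electronic energies, computed at B3LYP-D3(BJ)/def2-SVP; for both members the reaction energy is taken between the separate, relaxed molecules of the two sides, right-hand side less left-hand side; reaction energies are ranked with their signs, the more negative being the lower, and not ranked at 1.0 kcal/mol or less apart; reactants and products keep their gas-phase structures, and the solvent model is applied to these in a single-point calculation. The reaction energies in the gas phase are -40.6 kcal/mol (the chloro member) and -48.4 kcal/mol (the fluoro member): the fluoro member is lower in reaction energy by 7.8 kcal/mol. In a conductor-like polarizable continuum model of acetonitrile, -41.8 kcal/mol is computed as the reaction energy of the chloro member, -49.4 kcal/mol as that of the fluoro member; the two differ by 7.6 kcal/mol, with the fluoro member the lower. The difference, the fluoro member's reaction energy less the chloro member's, is what a formal exchange would cost or give: the fluoro member's reaction forwards together with the chloro member's backwards. As the medium changes, the chloro member's reaction energy shifts by -1.2 kcal/mol, the fluoro member's by -1.0 kcal/mol; with its sign, the difference is -7.8 kcal/mol before and -7.6 kcal/mol after the change, 0.2 kcal/mol apart. In this class, where 461 pairs of 357 reactions are counted, the median sizes are 0.5 kcal/mol for the shift of a reaction energy and 0.3 kcal/mol for the change of a difference; in eight pairs out of ten the change stays at 0.8 kcal/mol or less; a lower member is named in the gas phase in 393 pairs; in the conductor-like model of acetonitrile that member stays lower in 383, gives way in none, and the call is too close in 10; this pair was itself counted. In the case of one more pair from this class, the difference in the gas phase is kept as the estimate in the conductor-like model of acetonitrile, with 0.8 kcal/mol either way covering eight cases out of ten; the lower member stays the lower in 383 of 393 pairs that can be ranked; the 0.3 kcal/mol of a difference compares with 0.5 kcal/mol for a reaction energy on its own: larger, though not double; the counts compare one setting with the other and give no verdict on the continuum model. This pair's own difference changes by 0.2 kcal/mol between the two settings, within the rule's 0.8 kcal/mol; the fluoro member stays the lower member, in the gas phase and in the conductor-like model of acetonitrile.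

How often such an estimate holds was counted on some computed cases of the class; for further cases it may hold less often.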